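For `O=[CH:4][C@@H:9]1C[C@@H:5]1[OH:8]>>C1[CH:5]=[CH:9]1.O=[CH:4][OH:8]`, with O8-C4 to make and C9-C4 and O8-C5 to break, what does the step do to the molecule, and what barrier does it carry?

The steps classed with this one are steps that start from one molecule, taken from two public data sets and computed anew; they share one pattern of bonds with it: a carbon-oxygen bond forms, a carbon-carbon bond breaks, a carbon-oxygen bond breaks and a carbon-carbon single bond becomes a double bond. The sorting looks at the changing bonds and at which of them share an atom, at nothing beyond in the molecule; the members hold up to 10 non-hydrogen atoms.

The reactant is a cyclopropane ring of C5, C9 and one unlabelled methylene carbon. C9 carries a formyl group, with C4 as its carbon, which bears one hydrogen and a doubly bonded oxygen. C5, the ring neighbour of C9, carries a hydroxyl group, with O8 as its oxygen. Each of C5 and C9 bears one hydrogen and is a stereocentre as drawn. The chain O8, C5, C9, C4 links the hydroxyl oxygen to the formyl carbon. O8-C5 breaks and O8-C4 forms: the hydroxyl group passes from the ring to the formyl carbon. C9-C4 breaks, and the formyl carbon parts from the ring. At the saddle point the reacting atoms form a ring of four atoms. One molecule gives two. In cyclopropene, C5-C9 rises to a double bond within the three-membered ring, and C5 and C9 now bear one hydrogen each as their only substituent. In formic acid, C4 bears O8 as its hydroxyl oxygen beside the doubly bonded oxygen and its hydrogen.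

Barriers from the minimum at the reactant end of the path, in electronic energy, in the gas phase, on geometries optimised at B3LYP-D3(BJ)/def2-SVP. This step's barrier is 79.8 kcal/mol at B3LYP-D3(BJ)/def2-SVP and 81.8 kcal/mol at ωB97M-V/def2-TZVP: it moves by +2.0 kcal/mol. Of its class 343 steps are computed alike: for them that move has a median of +3.6 kcal/mol, and eight of ten lie between +0.9 kcal/mol and +6.6 kcal/mol: this step lies inside that span. For a next step of this class computed alike, add the class's median to its barrier at B3LYP-D3(BJ)/def2-SVP and allow 3.0 kcal/mol either way for the barrier at ωB97M-V/def2-TZVP: in the class itself that held for eight of ten or more of the steps. With nothing added this step's barriers at B3LYP-D3(BJ)/def2-SVP and at ωB97M-V/def2-TZVP lie 2.0 kcal/mol apart; the class's median added gives a sum of 83.4 kcal/mol, 1.6 kcal/mol away: within the allowance. This step is itself among the 343 steps counted.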